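A: Start with the reactant, `C=C1CC(O)=C(N)C1=C`, labelled `C=[C:9]1[C:1](N)=[C:5](O)C[C:7]1=C`. It is a five-membered carbon ring. C9 and C7 are ring neighbours, and each carries a methylene group outside the ring. C1 bears the amino group, C5 the hydroxyl group, and C1 and C5 are joined by the double bond inside the ring. One ring methylene links C5 and C7.

B: And the product?

A: `C=[C:9]=[C:1](N)[C:5]1(O)C[C:7]1=C`. The bond C9-C7 breaks, which opens the five-membered ring. The bond C5-C7 forms, so C5, C7 and the methylene between them make a three-membered ring in which C5 keeps its hydroxyl group and C7 keeps its methylene group.

B: What happens to the chain that is left?

A: C5-C1 drops to a single bond and C1-C9 rises to a double bond. C9 still holds its own methylene group, so it now carries two double bonds in a row, with the amino group on C1 next to it.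

B: Then four atoms do the work: C9, C1, C5 and C7. How are they arranged at the saddle point?

A: There the reacting atoms form a ring of four atoms. C7 moves from C9 to C5 across C1.

B: Two questions remain open. How high is the barrier of this step? And how much does that number move when the energy is taken at another level?

A: A convention is needed for that: energies are given in electronic energy at B3LYP-D3(BJ)/def2-SVP in the gas phase, unless something else is named, and a barrier is counted from the minimum at the reactant end of the path. All structures were optimised at B3LYP-D3(BJ)/def2-SVP, and the other energies are single points on those structures.

B: Begin with the geometry's own level.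

A: For the climb out of the reactant minimum the calculation gives a barrier in electronic energy above the minimum at the reactant end of the path at B3LYP-D3(BJ)/def2-SVP in the gas phase that comes to 95.0 kcal/mol.

B: And what does the product end cost?

A: The calculation gives a reaction energy of 62.8 kcal/mol in electronic energy between the minima at the two ends of the path at B3LYP-D3(BJ)/def2-SVP in the gas phase.

B: Now the level without the dispersion term.

A: Here the calculation gives a barrier in electronic energy above the minimum at the reactant end of the path at B3LYP/def2-SVP//B3LYP-D3(BJ)/def2-SVP in the gas phase that comes to 94.0 kcal/mol. With it comes a reaction energy of 61.2 kcal/mol in electronic energy between the minima at the two ends of the path at B3LYP/def2-SVP//B3LYP-D3(BJ)/def2-SVP in the gas phase.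

B: Then the remaining level.

A: The calculation gives a barrier in electronic energy above the minimum at the reactant end of the path at M06-2X/def2-TZVP//B3LYP-D3(BJ)/def2-SVP in the gas phase that comes to 95.0 kcal/mol. With it comes a reaction energy of 58.0 kcal/mol in electronic energy between the minima at the two ends of the path at M06-2X/def2-TZVP//B3LYP-D3(BJ)/def2-SVP in the gas phase.

B: And the shift of the barrier?

A: By the calculation, set against B3LYP-D3(BJ)/def2-SVP, M06-2X/def2-TZVP//B3LYP-D3(BJ)/def2-SVP moves the barrier, counted from the minimum at the reactant end of the path, by 0.0 kcal/mol, which counts as about the same, both in electronic energy in the gas phase.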